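`C1C[C:8](=[CH2:3])[C:6]1=[CH2:7].FC(F)[CH:4]=[O:9]>>FC(F)[C@@H:4]1[CH2:7][C:6]2=[C:8](CC2)[CH2:3][O:9]1`

`C1C[C:8](=[CH2:3])[C:6]1=[CH2:7].CCC[CH:4]=[O:9]>>CCC[C@H:4]1[CH2:7][C:6]2=[C:8](CC2)[CH2:3][O:9]1`

Taken from left to right as drawn, each of the two reactions is a hetero-Diels-Alder reaction of a diene with a heterodienophile.

The single change between the two reactions is the group on C4: a difluoromethyl group in the difluoromethyl member, a propyl group in the propyl member. On the left-hand side of each reaction stand two molecules. One, common to both members, is a four-membered carbon ring whose neighbouring ring atoms C6 and C8 carry the exocyclic methylene carbons C7 and C3 by double bonds. The other is an aldehyde with C4 doubly bonded to O9: difluoroacetaldehyde in the difluoromethyl member, butanal in the propyl member. On the right-hand side stands one molecule in each member, in which a six-membered ring of O9, C3, C8, C6, C7 and C4 shares the C6-C8 edge with the four-membered ring. Two bonds absent on the left-hand side appear in that ring: C7-C4 forms and C3-O9 forms. C7-C6 drops to a single bond, C8-C3 drops to a single bond and C4-O9 drops to a single bond, while C6-C8 rises to a double bond. On both sides the changed group stands directly on C4, an atom whose bonds change: on the left-hand side on the carbonyl carbon, on the right-hand side on the ring carbon bonded to O9 and C7.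

For both members the reaction energy is taken between the separate, relaxed molecules of the two sides, right-hand side less left-hand side; the reaction energies compared are electronic ones, for the gas phase; a difference of 1.0 kcal/mol or less is too close to call; above that, the lower reaction energy is the more negative or less positive one; the structures of reactants and products were optimised once, at B3LYP-D3(BJ)/def2-SVP, and both levels use them. At B3LYP-D3(BJ)/def2-SVP the difluoromethyl member shows a reaction energy of -29.7 kcal/mol, the propyl member one of -21.5 kcal/mol; the difference comes to 8.2 kcal/mol, and the lower value belongs to the difluoromethyl member. For the reaction energy at B3LYP-D3(BJ)/def2-TZVP the calculation returns -22.1 kcal/mol for the difluoromethyl member and -15.0 kcal/mol for the propyl member; the difference comes to 7.1 kcal/mol, and the lower value belongs to the difluoromethyl member. On paper, the propyl member's reaction forwards and the difluoromethyl member's backwards add up to an exchange, whose energy is the propyl member's reaction energy less the difluoromethyl member's. The difluoromethyl member's reaction energy shifts by +7.6 kcal/mol between B3LYP-D3(BJ)/def2-SVP and B3LYP-D3(BJ)/def2-TZVP; the propyl member's shifts by +6.5 kcal/mol; the difference was +8.2 kcal/mol and becomes +7.1 kcal/mol: a change of 1.1 kcal/mol. The count for this class covers 1,499 pairs built from 1,358 reactions: the median shift of a reaction energy is 7.2 kcal/mol in size, the median change of a difference 0.5 kcal/mol; eight in ten differences change by 1.1 kcal/mol or less; a lower member can be named at B3LYP-D3(BJ)/def2-SVP in 1,075 pairs: at B3LYP-D3(BJ)/def2-TZVP the same member is lower in 990, the other in 3, and the call is too close in 82; the pairs counted for the class include this pair. For a pair of the class that was not counted, take the difference as it stands at B3LYP-D3(BJ)/def2-SVP and use that value at B3LYP-D3(BJ)/def2-TZVP: eight pairs out of ten stay within 1.1 kcal/mol; of the 1,075 ranked pairs the ranking survives in 990; a difference changes by 0.5 kcal/mol in the median, a reaction energy on its own shifts by 7.2 kcal/mol: at least twice as much; the counts compare one setting with the other and give no verdict on either level. The rule, applied to this pair, misses by 1.1 kcal/mol, within the 1.1 kcal/mol allowed; and the difluoromethyl member keeps the lower reaction energy from B3LYP-D3(BJ)/def2-SVP to B3LYP-D3(BJ)/def2-TZVP.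

How often such an estimate holds was counted on some computed cases of the class; for further cases it may hold less often.

The reaction energies are better taken from ωB97M-V/def2-TZVP, which on the same geometries gives -30.3 kcal/mol for the difluoromethyl member and -23.0 kcal/mol for the propyl member.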